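We put the step on the board and take it slowly: `C/[CH:8]=[CH:5]/[CH:7]=[CH:3]/C.N#C[C:9]#[CH:4]>>C[C@H:8]1[CH:5]=[CH:7][C@@H:3](C)[C:9](C#N)=[CH:4]1`. One glance at these structures, and the forecaster reasoned that the cyano group should pull electron density out of the triple bond. The step drawn here, read from left to right, is a Diels-Alder reaction with an alkyne as the dienophile. Partner A is `C/[CH:8]=[CH:5]/[CH:7]=[CH:3]/C`, which bears C3, C5, C7 and C8, and partner B is `[CH:4]#[C:9]C#N`, which bears C4 and C9.

Let us read the drawing before going on. C8 joins C4 and C3 joins C9, so a six-membered ring closes. Two bonds form, C8-C4 and C3-C9. In the same step C5-C7 rises to a double bond, C8-C5 and C7-C3 drop to single bonds, and C4-C9 drops to a double bond. On the finished ring C8 and C3 each carry a methyl group, C9 carries the cyano group, and C4 carries a hydrogen.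

Back to the forecaster and the height of the climb. The forecaster reasoned that the two methyl groups should make partner A modestly electron-rich, and that the electronic pairing should be favourable. It also judged that an alkyne should be a less eager partner than an alkene. Partner A would have to adopt its s-cis arrangement at some cost, and that cost should push the barrier upward. The forecaster inferred a figure for the barrier from this balance.

Then the forecaster turned to the two ends of the alkyne. It reasoned that the unsubstituted end, C4, should carry the larger orbital coefficient and should be closer in space during the approach. It concluded that C8-C4 should form ahead of C3-C9, and that a figure for each forming bond at the saddle point could be named on these lines. Last comes the look of the transition state. The forecaster reasoned that the step should release a great deal of energy and that the forming bonds should still be long at the saddle point; it concluded that the transition state should be early.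

Now we open the calculation and fix our convention. What follows is electronic energy at PBE0-D3(BJ)/def2-TZVP on geometries from B3LYP-D3(BJ)/def2-SVP in the gas phase, with each barrier counted from the separated molecules, wherever nothing else is named. How high is the climb? The calculation gives a 10.9 kcal/mol barrier at PBE0-D3(BJ)/def2-TZVP//B3LYP-D3(BJ)/def2-SVP in the gas phase, in electronic energy, above the separated molecules. The blind forecast of 22.0 kcal/mol for the barrier in electronic energy above the separated molecules at PBE0-D3(BJ)/def2-TZVP//B3LYP-D3(BJ)/def2-SVP in the gas phase turned out 11.1 kcal/mol too high. The whole step comes with a reaction energy of -68.9 kcal/mol at PBE0-D3(BJ)/def2-TZVP//B3LYP-D3(BJ)/def2-SVP in the gas phase, in electronic energy, between the separate, relaxed molecules of the two sides. We look next at the frontier orbitals of the two separate molecules. Here the gap from the HOMO of partner A to the LUMO of partner B at B3LYP-D3(BJ)/def2-SVP, 4.2 eV, is smaller than the gap from the HOMO of partner B to the LUMO of partner A at B3LYP-D3(BJ)/def2-SVP, 8.0 eV.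

We move on to the saddle point itself, which has a single imaginary frequency of 404i cm-1. The optimised structure has C8-C4 at 2.04 Å at the transition state. The forecast of 2.15 Å for C8-C4 turned out 0.11 Å too long, which counts as a hit. Across the closing ring we read C3-C9 at 2.68 Å. The forecast of 2.45 Å for C3-C9 turned out 0.23 Å too short.

Lengths alone leave us wanting a second measure. By bond order is meant the Wiberg bond order in the IAO basis, by charge the IAO charge, at B3LYP-D3(BJ)/def2-SVP. The new bonds stand at a C8-C4 bond order of 0.43 at the transition state and a C3-C9 bond order of 0.17. Along the chain of partner A we find a C5-C7 bond order of 1.34, a C8-C5 bond order of 1.43 and a C7-C3 bond order of 1.58. The alkyne keeps a C4-C9 bond order of 2.33. How far have the new bonds come? C8-C4 has made 41% of its change in bond order, and C3-C9 has made 17% of its change in bond order. The two forming bonds have made 29% of their change in bond order on average. As for the place of the saddle point on the path, the blind forecast that the transition state would be early holds: the saddle point is early. PBE0-D3(BJ)/def2-TZVP puts this step's barrier too low: on the same geometries ωB97M-V/def2-TZVP gives 18.2 kcal/mol.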